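`CC[C:4]#[N+:6][O-:7].CO[C:8]#[CH:9]>>CC[c:4]1[n:6][o:7][c:8](OC)[cH:9]1`

`CC[C:4]#[N+:6][O-:7].C[C:8]#[CH:9]>>CC[c:4]1[n:6][o:7][c:8](C)[cH:9]1`

As drawn, from left to right, either reaction is a 1,3-dipolar cycloaddition of a nitrile oxide to an alkyne.

Both reactions share the nitrile oxide: an ethyl group on C4, a triple bond C4-N6, and O7 singly bonded to N6, with a formal positive charge on N6 and a formal negative charge on O7. Both alkynes also share the terminal carbon C9, which bears a hydrogen and is triply bonded to C8. No bond breaks as drawn in either reaction. C4-C9 forms and O7-C8 forms, two new bonds. C4-N6 and C9-C8, triple in the reactants, stand as ring bonds in the product. The one group that is changed sits on C8, an atom that gains a bond: the methoxy member has a methoxy group there, attached through its oxygen, and the methyl member has a methyl group. The products are isoxazoles, rings of five atoms in the order C4, N6, O7, C8, C9, with the ethyl group on C4, a hydrogen on C9 and the varied group on C8.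

The energies at both levels rest on the geometries optimised at B3LYP-D3(BJ)/def2-SVP; the kind of energy and the medium stay the same throughout: electronic energy, in the gas phase; either member's barrier starts from the separated molecules; two barriers that lie 1.0 kcal/mol or less apart count as too close to call.

The barriers at M06-2X/def2-TZVP are 15.7 kcal/mol for the methoxy member and 17.5 kcal/mol for the methyl member; the gap is 1.8 kcal/mol, and the lower barrier is the methoxy member's.

At ωB97M-V/def2-TZVP the barrier is 13.6 kcal/mol for the methoxy member and 14.8 kcal/mol for the methyl member: the methoxy member has the lower one, by 1.2 kcal/mol.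

With the change of level the methoxy member's barrier moves by -2.1 kcal/mol and the methyl member's by -2.7 kcal/mol; taken as the methyl member's barrier less the methoxy member's, the gap is +1.8 kcal/mol at M06-2X/def2-TZVP and +1.2 kcal/mol at ωB97M-V/def2-TZVP, a move of 0.6 kcal/mol.

Taking the counted pairs of the class together, 101 pairs of 82 reactions, a single barrier moves by a median of 3.0 kcal/mol, the gap of a pair by a median of 0.1 kcal/mol, signs left aside; eight of ten gaps keep within 0.5 kcal/mol; the order that is called at M06-2X/def2-TZVP, in 44 pairs, stands at ωB97M-V/def2-TZVP in 41, is turned round in none and is too close to call in 3; this pair is among those counted.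

With a further pair of the class in view, carry the gap over from M06-2X/def2-TZVP to ωB97M-V/def2-TZVP unchanged and allow 0.5 kcal/mol, which covers eight cases of ten; against a gap's 0.1 kcal/mol, a barrier's own median move is 3.0 kcal/mol: twice as much or more; the 0.5 kcal/mol comes from the spread of the gaps' moves and holds nothing of the error of either level.

With 0.6 kcal/mol, the move of this pair's gap lies beyond the 0.5 kcal/mol that eight of ten keep; the order of the two holds, with the methoxy member the lower at M06-2X/def2-TZVP as at ωB97M-V/def2-TZVP.

How often such an estimate holds was counted on some computed cases of the class; for further cases it may hold less often.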